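A: On seeing `[CH2:8]=[C:1]([O:7][CH2:4]/[CH:6]=[CH:2]/C1CC1)N(C)C`, the forecaster thought at once of a shift around a ring of six reacting atoms. C8-C2 forms and O7-C4 breaks, and the amide `[CH2:4]=[CH:6][C@H:2]([CH2:8][C:1](=[O:7])N(C)C)C1CC1` comes out with the cyclopropyl group on C2.

B: The chair shape was given, and so were the bonds. What did it reason from?

A: From the dimethylamino group on C1 above all. The forecaster reasoned that the nitrogen lone pair would push electron density toward C8 and make that carbon nucleophilic. It reasoned further that the same nitrogen could support positive character at C1 once O7 started to let go of C4.

B: And the cyclopropyl group?

A: The forecaster thought it would ease the step slightly by stabilising whatever character develops at C2. With both groups helping, it expected a barrier below that of a plain aliphatic shift of this type.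

B: What of the geometry?

A: The forecaster argued that the amide carbonyl group of the product should give a strong driving force. It expected this to pull the saddle point toward the reactant side, with both partial bonds still long. The breaking bond was expected to be noticeably stretched while the forming one would remain distant.

B: Then take the geometry before the energy. What does the optimised saddle point show for the carbon-carbon contact?

A: It has C8-C2 measuring 2.42 Å at the transition state, and the product end of the path has C8-C2 measuring 1.55 Å at the product end of the path. The blind forecast of 2.30 Å for C8-C2 at the transition state came out 0.12 Å too short, which counts as a hit.

B: Now the carbon-oxygen bond.

A: The path begins with O7-C4 measuring 1.44 Å at the reactant end of the path, and at the saddle point the structure has O7-C4 measuring 1.90 Å at the transition state. On this length, the forecast of 2.02 Å for O7-C4 came out 0.12 Å too long, which counts as a hit.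

B: Lengths alone do not tell how far each bond has come. Which measure is used?

A: A word on definitions: charges are IAO charges and bond orders are Wiberg bond orders in the IAO basis, at B3LYP-D3(BJ)/def2-SVP. The computed structure carries a C8-C2 bond order of 0.28 at the transition state and an O7-C4 bond order of 0.44.

B: And as a share of each bond's whole change?

A: C8-C2 has made 29% of its change in bond order, while O7-C4 has made 51% of its change in bond order. At the transition state, O7-C4 is further along than C8-C2.

B: What about the pair as a whole?

A: The two forming and breaking bonds have made 40% of their change in bond order on average at the transition state. As to where the saddle point lies, the blind forecast that the transition state would be early does not hold: the saddle point is central.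

B: Does the path have any pause in it?

A: In the calculation, the path runs in one stage.

B: Do the charges on O7 move?

A: The calculation assigns a charge of -0.37 e on O7 at the reactant end of the path, then a charge of -0.46 e on O7 at the transition state.

B: That leaves the energies. How are they counted?

A: The convention is this: barriers are counted from the reactant at its lowest located minimum; unless something else is named they are given in electronic energy, in the gas phase, at B3LYP-D3(BJ)/def2-TZVP//B3LYP-D3(BJ)/def2-SVP. The two sides are separated by a -29.1 kcal/mol reaction energy in electronic energy between the separate, relaxed molecules of the two sides at B3LYP-D3(BJ)/def2-TZVP//B3LYP-D3(BJ)/def2-SVP in the gas phase.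

B: And how high is the climb?

A: The calculation finds a barrier of 19.2 kcal/mol in electronic energy above the reactant at its lowest located minimum at B3LYP-D3(BJ)/def2-TZVP//B3LYP-D3(BJ)/def2-SVP in the gas phase. The blind forecast of 21.0 kcal/mol for the barrier in electronic energy above the reactant at its lowest located minimum at B3LYP-D3(BJ)/def2-TZVP//B3LYP-D3(BJ)/def2-SVP in the gas phase came out 1.8 kcal/mol too high, which counts as a hit.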